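`COC(=O)C[N:8]=[N+:2]=[N-:9].C[C:6]([N+](=O)[O-])=[CH2:5]`

Two new bonds have to be made in this step, N8-C6 and N9-C5, and each of them joins the azide to the alkene: `COC(=O)C[N:8]=[N+:2]=[N-:9].C[C:6]([N+](=O)[O-])=[CH2:5]>>COC(=O)C[N:8]1[N:2]=[N:9][CH2:5][C@@:6]1(C)[N+](=O)[O-]`. N8 is the azide nitrogen that carries the methylene group of the methyl ester side chain, and N9 is the terminal nitrogen of the azide. N2 stands between them and bears the formal positive charge, while N9 bears the formal negative charge. In the other molecule, C5 is the methylene end of the double bond, and C6 is the carbon that carries the methyl group and the nitro group. As drawn, N8-N2 drops to a single bond and C6-C5 drops to a single bond, and in the drawn product N2 and N9 are joined by a double bond. That product holds a five-membered ring of N8, N2, N9, C5 and C6. The ester side chain stands outside the ring on N8, and C6 carries four different substituents: N8, C5, the methyl group and the nitro group.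

The step drawn here, read from left to right, is a 1,3-dipolar cycloaddition of an azide to an alkene.

The level is B3LYP-D3(BJ)/def2-SVP in the gas phase, the energies are given in electronic energy and a barrier is counted from the complex of the two partners, unless something else is named. By bond order is meant the Wiberg bond order in the IAO basis, by charge the IAO charge.

How far apart do N8 and C6, and N9 and C5, stand at the opening of the stretch? In the calculation, at 1% of the stretch of the path in which the bonds change, the electronic energy at B3LYP-D3(BJ)/def2-SVP in the gas phase is 8.4 kcal/mol above the complex of the two partners, with N8-C6 at 2.57 Å (bond order 0.05), N9-C5 at 2.54 Å (0.07).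

Where does the transition state lie? As computed, the transition state comes at 45% of the stretch of the path in which the bonds change.

Is this transition state early or late? Early or late is judged here by the bond orders: on average the two forming bonds have come 38% of their way at the transition state (early under 40%, late over 60%), which makes it early; the place on the way, in per cent of the stretch, is a second measure. At the transition state the reacting atoms form a ring of five atoms, made up of N8, N2, N9, C5 and C6.

How high is the transition state? The calculation gives a barrier of 20.3 kcal/mol at B3LYP-D3(BJ)/def2-SVP in the gas phase, in electronic energy, above the complex of the two partners. Beside it stands a barrier of 24.6 kcal/mol at ωB97M-V/def2-TZVP//B3LYP-D3(BJ)/def2-SVP in the gas phase, in electronic energy, above the complex of the two partners. The path runs in one stage.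

What do N8-C6 and N9-C5 look like toward the close of the stretch? On the computed path, at 98% of the stretch of the path in which the bonds change, the electronic energy at B3LYP-D3(BJ)/def2-SVP in the gas phase is 10.4 kcal/mol below the complex of the two partners, with N8-C6 at 1.54 Å (bond order 0.91), N9-C5 at 1.49 Å (0.99).

From the point at 98% of that stretch the energy has 9.1 kcal/mol yet to fall to the minimum at the product end of the path. The step has a -19.5 kcal/mol reaction energy at B3LYP-D3(BJ)/def2-SVP in the gas phase, in electronic energy, between the minima at the two ends of the path.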